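Let us start with what sits on the reacting atoms. The diene `[CH2:8]=[CH:3][C:4](=[CH2:5])C` carries a methyl group on C4, an inner carbon of the four-carbon unit; its ends C5 and C8 are plain methylene groups. The partner `O=C1C=CC(=O)[C:1](F)=[CH:9]1` is a six-membered ring with two carbonyl groups, and the double bond that reacts, C9-C1, has a fluorine on C1 and a hydrogen on C9, each carbon standing next to one carbonyl group. In the drawn product, C8-C9 forms and C5-C1 forms. C8-C3, C4-C5 and C9-C1 each drop to a single bond, and C3-C4 rises to a double bond. The reacting atoms make a ring of six atoms at the saddle point, and the approach we look at is the exo one. The whole step is `C[C:4]([CH:3]=[CH2:8])=[CH2:5].O=C1C=CC(=O)[CH:9]=[C:1]1F>>C[C:4]1=[CH:3][CH2:8][C@@H:9]2C(=O)C=CC(=O)[C@:1]2(F)[CH2:5]1`.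

What would one expect from the drawing alone? The forecaster reasoned that the two carbonyl groups and the fluorine pull electron density out of the reacting double bond, and that the methyl group pushes density into the diene. It thought that C8 would pair well with C9, so the climb should sit toward the low side for cycloadditions of this kind. For the reaction energy the forecaster argued that two pi bonds are traded for two sigma bonds, so the step should run strongly downhill. It expected the fluorine-bearing quaternary carbon and the lost conjugation to take away only slightly from that.

Now we need a convention: unless something else is named, an energy here is an electronic energy at ωB97M-V/def2-TZVP on geometries from B3LYP-D3(BJ)/def2-SVP in the gas phase, and a barrier is counted from the separated molecules. For this saddle point we get a barrier in electronic energy above the separated molecules at ωB97M-V/def2-TZVP//B3LYP-D3(BJ)/def2-SVP in the gas phase that comes to 17.2 kcal/mol. On the height of the climb, the blind forecast of 16.5 kcal/mol for the barrier in electronic energy above the separated molecules at ωB97M-V/def2-TZVP//B3LYP-D3(BJ)/def2-SVP in the gas phase was 0.7 kcal/mol too low, which counts as a hit. The blind forecast of -31.0 kcal/mol for the reaction energy in electronic energy between the separate, relaxed molecules of the two sides at ωB97M-V/def2-TZVP//B3LYP-D3(BJ)/def2-SVP in the gas phase was 16.2 kcal/mol too high.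

Next we walk through the kinds of energy. With the vibrational ground state included we write a barrier in electronic energy with zero-point energy above the separated molecules at ωB97M-V/def2-TZVP//B3LYP-D3(BJ)/def2-SVP in the gas phase that comes to 18.3 kcal/mol. The enthalpy of activation is the difference in enthalpy between the saddle point and the starting molecules, thermal terms included. Here the board shows a barrier in enthalpy above the separated molecules at ωB97M-V/def2-TZVP//B3LYP-D3(BJ)/def2-SVP in the gas phase that comes to 17.8 kcal/mol. The harmonic free energy comes next, as a barrier in free energy (harmonic, 1 atm) above the separated molecules at ωB97M-V/def2-TZVP//B3LYP-D3(BJ)/def2-SVP in the gas phase that comes to 31.2 kcal/mol. Treating the low modes differently leaves us with a barrier in free energy (low modes after Grimme, 1 atm) above the separated molecules at ωB97M-V/def2-TZVP//B3LYP-D3(BJ)/def2-SVP in the gas phase that comes to 31.9 kcal/mol. Changing the standard state gives a barrier in free energy (low modes after Grimme, 1 M) above the separated molecules at ωB97M-V/def2-TZVP//B3LYP-D3(BJ)/def2-SVP in the gas phase that comes to 30.0 kcal/mol.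

Then the other functionals: keeping the structures of the saddle point and of the minima on both sides as B3LYP-D3(BJ)/def2-SVP gave them, the barrier in electronic energy above the separated molecules in the gas phase is 10.7 kcal/mol at B3LYP-D3(BJ)/def2-SVP, 14.4 kcal/mol at B3LYP-D3(BJ)/def2-TZVP, 14.1 kcal/mol at M06-2X/6-311+G(d,p), 11.8 kcal/mol at PBE0-D3(BJ)/def2-TZVP and 17.2 kcal/mol at ωB97M-V/def2-TZVP. Finally the media. For the polar one, going from the gas phase to the SMD (solvation model based on density) continuum model of acetonitrile at B3LYP-D3(BJ)/def2-SVP, in electronic energy, moves the barrier, counted from the separated molecules, by 0.8 kcal/mol, which counts as about the same. For the other, going from the gas phase to the SMD (solvation model based on density) continuum model of toluene at B3LYP-D3(BJ)/def2-SVP, in electronic energy, moves the barrier, counted from the separated molecules, by 0.1 kcal/mol, which counts as about the same.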